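`N[C:5](/[N:3]=[CH:2]/O)=[C:9](N)N`

I start with the bonds. C9-C2 forms, and that is the only new bond. C5-C9 is drawn double in the reactant and drops to a single bond. C5-N3 is drawn single and rises to a double bond. C2-N3 is drawn double and drops to a single bond. No bond breaks outright.

Now the structures. The reactant is `N[C:5](/[N:3]=[CH:2]/O)=[C:9](N)N`, an open chain. C9 carries two amino groups. C5 carries one amino group and is joined to N3. C2 carries the hydroxyl group and one hydrogen. The chain runs C9, C5, N3, C2, so joining its two ends closes a ring. The product is `N[C:5]1=[N:3][CH:2](O)[C:9]1(N)N`. At the saddle point the reacting atoms C9, C5, N3 and C2 form a ring of four atoms.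

I need an energy now, and I fix the convention once: unless something else is named, an energy here is an electronic energy at B3LYP-D3(BJ)/def2-SVP in the gas phase, and a barrier is counted from the minimum at the reactant end of the path.

How high is the climb at the level where the geometries were found? The calculation gives a barrier of 30.1 kcal/mol in electronic energy above the minimum at the reactant end of the path at B3LYP-D3(BJ)/def2-SVP in the gas phase. Where does the product end of the path lie? For that the calculation gives a reaction energy of 7.0 kcal/mol in electronic energy between the minima at the two ends of the path at B3LYP-D3(BJ)/def2-SVP in the gas phase.

The other levels are single points on those optimised geometries. I take the same functional without its dispersion term next. What does the barrier do? Here the calculation gives a barrier of 30.4 kcal/mol in electronic energy above the minimum at the reactant end of the path at B3LYP/def2-SVP//B3LYP-D3(BJ)/def2-SVP in the gas phase. As for the shift, going from B3LYP-D3(BJ)/def2-SVP to B3LYP/def2-SVP//B3LYP-D3(BJ)/def2-SVP, in electronic energy in the gas phase, moves the barrier, counted from the minimum at the reactant end of the path, by 0.4 kcal/mol, which counts as about the same. The ring closure itself comes out with a reaction energy of 7.3 kcal/mol in electronic energy between the minima at the two ends of the path at B3LYP/def2-SVP//B3LYP-D3(BJ)/def2-SVP in the gas phase.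

Then I change the functional and the basis set. How high is the barrier now? The calculation gives a barrier of 28.9 kcal/mol in electronic energy above the minimum at the reactant end of the path at ωB97M-V/def2-TZVP//B3LYP-D3(BJ)/def2-SVP in the gas phase. As for the shift, going from B3LYP-D3(BJ)/def2-SVP to ωB97M-V/def2-TZVP//B3LYP-D3(BJ)/def2-SVP, in electronic energy in the gas phase, lowers the barrier, counted from the minimum at the reactant end of the path, by 1.1 kcal/mol. For the two ends of the path the calculation gives a reaction energy of -0.5 kcal/mol in electronic energy between the minima at the two ends of the path at ωB97M-V/def2-TZVP//B3LYP-D3(BJ)/def2-SVP in the gas phase.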